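`FC(F)(F)[C:4]1=[C:1](c2cccnc2)[CH2:5][C:8](=[O:3])[CH2:7]1`

Trust only the drawing to begin with. The reactant holds a five-membered ring. The carbonyl carbon C8, double-bonded to O3, sits between two methylene carbons, C5 and C7. C5 is joined to C1, which carries the pyridyl ring; C7 is joined to C4, which carries the trifluoromethyl group; and C1 and C4 share the ring double bond. The step as drawn is `FC(F)(F)[C:4]1=[C:1](c2cccnc2)[CH2:5][C:8](=[O:3])[CH2:7]1>>[O+:3]#[C-:8].FC(F)(F)[C:4]([C:1](c1cccnc1)=[CH2:5])=[CH2:7]`. Two bonds break, C5-C8 and C7-C8, and C8 leaves with O3. On the way to the diene, C5-C1 and C4-C7 each rise to a double bond, C8-O3 rises to a triple bond, and C1-C4 drops to a single bond. As drawn, from left to right, this step is a cheletropic loss of carbon monoxide from a cyclic ketone to a diene.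

What would one expect from these structures alone? The forecaster reasoned that cleaving one bond alone would leave no resting well, and it concluded that the path should run in one stage. The forecaster thought that the pyridyl ring on C1 would stabilise the emerging double bond at C5-C1, so C5-C8 should run ahead of C7-C8. The forecaster pictured a central transition state. The forecaster reasoned that two single bonds must stretch before the new bonds could compensate, and it concluded that this should fix the height of the barrier.

Now to the calculation, where energies are given in electronic energy at B3LYP-D3(BJ)/def2-SVP in the gas phase, unless something else is named, and a barrier is counted from the minimum at the reactant end of the path. Throughout, the bond orders are of Wiberg's kind, in the IAO basis.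

How far do C5 and C7 stand from C8 at the outset? At 3% of the stretch of the path in which the bonds change the electronic energy at B3LYP-D3(BJ)/def2-SVP in the gas phase is 19.5 kcal/mol above the minimum at the reactant end of the path, with C5-C8 at 1.60 Å (bond order 0.90), C7-C8 at 1.59 Å (0.90).

Where, then, does the transition state lie? The transition state comes at 52% of the stretch of the path in which the bonds change. The blind forecast that the transition state would be central holds: judged by how far the bond changes have come, the transition state is central.

How high is that saddle point above the ring ketone? The calculation finds a 55.2 kcal/mol barrier in electronic energy above the minimum at the reactant end of the path at B3LYP-D3(BJ)/def2-SVP in the gas phase. Beside it stands a 56.3 kcal/mol barrier in electronic energy above the minimum at the reactant end of the path at ωB97M-V/def2-TZVP//B3LYP-D3(BJ)/def2-SVP in the gas phase. On the height, the blind forecast of 47.0 kcal/mol for the barrier in electronic energy above the minimum at the reactant end of the path at B3LYP-D3(BJ)/def2-SVP in the gas phase came out 8.2 kcal/mol too low.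

Does C5-C8 let go sooner than C7-C8, given the pyridyl ring at C1? The blind forecast that C5-C8 would change before C7-C8 along the path does not hold: along the path C5-C8 and C7-C8 change together. Along the stretch, C5-C8 reaches half of its change at 46% of the stretch of the path in which the bonds change, and C7-C8 reaches half of its change at 47% of that stretch. C5-C8 and C7-C8 are about equally far along at the transition state.

Regarding the profile as a whole, the blind forecast that the path would run in one stage holds: the path runs in one stage.

What remains between C8 and its two neighbours at the far end of the stretch? At 99% of the stretch of the path in which the bonds change the electronic energy at B3LYP-D3(BJ)/def2-SVP in the gas phase is 39.1 kcal/mol above the minimum at the reactant end of the path, with C5-C8 at 2.68 Å (bond order 0.05), C7-C8 at 2.67 Å (0.05).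

At 99% of that stretch the path is not yet at its end: the energy there lies 9.5 kcal/mol above the minimum at the product end of the path. The calculation gives a reaction energy of 29.6 kcal/mol in electronic energy between the minima at the two ends of the path at B3LYP-D3(BJ)/def2-SVP in the gas phase. On the same geometries the more reliable ωB97M-V/def2-TZVP gives this step a reaction energy of +24.5 kcal/mol.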